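The reaction as drawn is `C[S@:4](=[O:3])[C:2](C)(C)[CH3:5]>>C[S:4][OH:3].C[C:2](C)=[CH2:5]`. The step drawn here, read from left to right, is a sulfoxide syn elimination.

Which groups sit at the reacting atoms? In the sulfoxide on the left, S4 is a stereocentre and carries a methyl group, the doubly bonded oxygen O3, and C2. C2 is the central carbon of a tert-butyl group: besides S4 it bears two methyl groups and C5, a third methyl carbon, which holds H5.

Which bonds change? H5 passes from C5 to O3: the H5-C5 bond breaks and the H5-O3 bond forms. The C2-S4 bond breaks, S4-O3 drops to a single bond, and C5-C2 rises to a double bond.

What stands on the right? Two molecules: isobutene, with C5 as its methylene end and two methyl groups on C2, and methanesulfenic acid, where S4 bears a methyl group and a hydroxyl group made of O3 and the former H5.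

One level serves throughout, B3LYP-D3(BJ)/def2-SVP, and the energies are electronic; the structures are the gas-phase ones throughout, and a solvent model is laid on them in single-point calculations; a barrier is counted from the reactant at its lowest located minimum. In the gas phase this step's barrier is 22.4 kcal/mol; in a conductor-like polarizable continuum model of acetonitrile it is 24.6 kcal/mol, a shift of +2.2 kcal/mol with the change of medium. With 106 steps of this class counted, this change of medium moves the barrier by +2.0 kcal/mol in the median; +0.8 kcal/mol to +3.0 kcal/mol covers eight of ten steps; this step is one of the counted; it lies within that span. Where a further step of this class comes in, its barrier in the gas phase plus 2.0 kcal/mol stands for the one in the conductor-like model of acetonitrile, in most cases within 1.2 kcal/mol, the farthest that the span runs from its median; the margin speaks of the shift alone and leaves open whether the continuum model is right; more than half of the median shift is margin here (1.2 kcal/mol of 2.0 kcal/mol): the direction carries to a further step, the size much less so. For the step at hand, 22.4 kcal/mol plus 2.0 kcal/mol gives 24.4 kcal/mol, while the conductor-like model of acetonitrile gives 24.6 kcal/mol, a distance of 0.2 kcal/mol, inside the margin; the barrier in the gas phase, left as it is, lies 2.2 kcal/mol from the value computed in the conductor-like model of acetonitrile.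

How often such an estimate holds was counted on some computed cases of the class; for further cases it may hold less often.

With the geometries unchanged, a better level, ωB97M-V/def2-TZVP, gives this step a gas-phase barrier of 35.1 kcal/mol.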